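Look at what is drawn: `[N+]([O-])(=O)c1ccc(NC(/[CH:6]=[CH:7]/c2ccccc2)=O)cc1.[CH:2]1C[CH:1]=[CH:3][CH:9]=1.FC(c1cc(cc(NC(NC2CCCCC2)=S)c1)C(F)(F)F)(F)F>>c1c(ccc(c1)NC(=O)[C@@H:6]1[C@H:7]([C@H:1]2C[C@@H:2]1[CH:9]=[CH:3]2)c1ccccc1)[N+]([O-])=O.C(Nc1cc(cc(c1)C(F)(F)F)C(F)(F)F)(=S)NC1CCCCC1`. The drawing shows a Diels-Alder reaction of an unsaturated carbonyl compound with a thiourea beside it.

In the substrate, C6 and C7 are joined by a double bond. C6 carries the amide carbonyl and C7 carries a phenyl ring, while the amide nitrogen bears a nitrophenyl ring. In the cyclopentadiene, C1-C3 and C9-C2 are the double bonds, C3-C9 joins them, and a methylene carbon links C1 and C2. Between the two sides of the arrow, C7-C1 and C6-C2 form. C3-C9 becomes double, and C6-C7, C1-C3 and C9-C2 each drop to a single bond. The aryl cyclohexyl thiourea is drawn the same on both sides.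

Two things have to be known: how high is the barrier, and how long are the forming bonds at the saddle point? The forecaster was given the structures, the bonds that change, the method and what was asked, and no number. The forecaster assumed the thiourea would act on the amide carbonyl oxygen as a double donor. The forecaster reasoned that an amide carbonyl would be a weaker acceptor than a ketone or an ester. It reasoned that the nitrophenyl group would reduce the nitrogen's donation into that carbonyl. It expected the phenyl group on C7 to give up part of its conjugation as C7 pyramidalized. The forecaster expected a barrier above that of a simple acrylic dienophile, and it thought the thiourea would bring that barrier down somewhat.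

For the geometry, the forecaster reasoned that the carbonyl group would make C7 the electrophilic end of the alkene. That should favour earlier bond formation at C7 and make C7-C1 the shorter forming bond. It thought the phenyl group would moderate that imbalance. It expected the two forming bonds to differ only moderately.

Now each claim needs its number, and each number needs its terms. Structures and energies were produced by OrbMol v2 (a neural network potential). The potential imitates ωB97M-V with def2-TZVPD. Geometries and energies both include a correction from a small network taught on similar steps at the potential's target DFT level. The scale is gas-phase electronic energy, from the path's first minimum; at the reactant end the molecules form one complex.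

What is the energy balance of the step? The computation shows an energy of reaction of -19.4 kcal/mol between the minima at either end, with the products together as one complex. And how high is the step itself? Next comes a 17.7 kcal/mol barrier. The blind guess of 21.0 kcal/mol for the barrier lay 3.3 kcal/mol too high. Just one starting arrangement and conformer of the partners was followed.

What do the bonds look like at the saddle point? The bond orders are Wiberg's, by GFN2-xTB. For the cyclopentadiene ring, the saddle point shows a bond order of 1.43 for C1-C3 at the saddle, a bond order of 1.41 for C3-C9 and a bond order of 1.47 for C9-C2. The alkene bond of the substrate comes with a bond order of 1.40 for C6-C7. The two forming bonds carry a bond order of 0.37 for C7-C1 and a bond order of 0.27 for C6-C2.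

Distances need a yardstick, so what does a finished bond measure here? The optimised product has C7-C1 at 1.57 Å in the path's last minimum and a C6-C2 distance of 1.57 Å in the path's last minimum.

Now the saddle point again, one forming bond at a time. The computed structure shows a C7-C1 length of 2.11 Å at the saddle point. The forecast of 2.12 Å for C7-C1 was 0.01 Å too long. Its partner on the other side of the new ring comes with a C6-C2 distance of 2.28 Å at the saddle. The guess of 2.34 Å for C6-C2 came out 0.06 Å too long. The drawing leaves out a hydrogen bond from a hydrogen on nitrogen of the aryl cyclohexyl thiourea to a carbonyl oxygen, present at all three points. The carbonyl group on the alkene lies under the diene (endo), and the other approach is not told here.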